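Faced with `CC(C)(C)[CH:2]=[N+:1]=[N-:4].C[C:9]#[C:7]C(F)F>>CC(C)(C)[C@@H:2]1[N:1]=[N:4][C:7](C(F)F)=[C:9]1C`, the forecaster thought that the tert-butyl group on C2 would make that end of the diazo unit the nucleophilic one. The step drawn here, read from left to right, is a 1,3-dipolar cycloaddition of a diazo compound to an alkyne. Partner A is `CC(C)(C)[CH:2]=[N+:1]=[N-:4]`, which bears N1, C2 and N4, and partner B is `C[C:9]#[C:7]C(F)F`, which bears C7 and C9. The drawing fixes the connectivity that any discussion of this case must start from. C2 bears the tert-butyl group and one hydrogen, C7 bears the difluoromethyl group, and C9 bears a methyl group. Two bonds form, C2-C9 and N4-C7, and they close a ring of five atoms in the drawn product. In that ring C2-N1 has dropped to a single bond, and the triple bond between C7 and C9 has become a double bond.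

The forecaster reasoned that the difluoromethyl group would polarise the triple bond and leave C9 as the more electrophilic site for C2. It also reasoned that N4 would be the less nucleophilic end of the diazo unit and that the substituent on C7 would shield that carbon. The forecaster concluded that N4-C7 should be clearly longer than C2-C9 at the transition state.

The height of the barrier was expected to come from two opposing influences. The forecaster thought that the fluorinated group would narrow the frontier-orbital gap. It judged that the methyl group on C9 and the tert-butyl group on C2 would resist the formation of the new carbon-carbon bond. The forecaster pictured both forming bonds still beyond bonding distance and the triple bond only partly rehybridised, and it concluded that the transition state would sit midway along the path.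

The calculation can now be taken point by point. The path has a single stage. The optimised saddle point has a C2-C9 distance of 2.30 Å at the transition state. The forecast of 2.20 Å for C2-C9 was 0.10 Å too short, which counts as a hit. The same structure has an N4-C7 distance of 2.28 Å. The forecast of 2.50 Å for N4-C7 was 0.22 Å too long. For comparison, the closed ring has a C2-C9 distance of 1.50 Å at the product end of the path and an N4-C7 distance of 1.42 Å.

Energies come next. Unless something else is named, an energy here is an electronic energy at ωB97M-V/def2-TZVP on geometries from B3LYP-D3(BJ)/def2-SVP in the gas phase and a barrier is counted from the complex of the two partners. On the geometries optimised at B3LYP-D3(BJ)/def2-SVP, the saddle point's and those of the minima on both sides, the barrier in electronic energy above the complex of the two partners in the gas phase comes to 18.6 kcal/mol at B3LYP-D3(BJ)/def2-SVP, 20.3 kcal/mol at B3LYP/6-31G(d), 17.3 kcal/mol at B3LYP-D3(BJ)/6-31G(d), 19.4 kcal/mol at ωB97X-D/6-311+G(d,p) and 19.0 kcal/mol at ωB97M-V/def2-TZVP. The blind forecast of 16.0 kcal/mol for the barrier in electronic energy above the complex of the two partners at ωB97M-V/def2-TZVP//B3LYP-D3(BJ)/def2-SVP in the gas phase was 3.0 kcal/mol too low. The step as drawn carries a -54.8 kcal/mol reaction energy in electronic energy between the minima at the two ends of the path at ωB97M-V/def2-TZVP//B3LYP-D3(BJ)/def2-SVP in the gas phase.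

The remaining question concerns the electronic structure of the saddle point, and one convention applies to it: charges are IAO charges and bond orders are Wiberg bond orders in the IAO basis, at B3LYP-D3(BJ)/def2-SVP. The charges are best read in pairs, each atom at both points of the path. C2 has -0.25 e on C2 at the reactant end of the path and -0.14 e on C2 at the transition state. N4 has -0.18 e on N4 at the reactant end of the path and -0.09 e on N4 at the transition state. For the alkyne carbons, C9 has 0.01 e on C9 at the reactant end of the path and -0.04 e on C9 at the transition state, while C7 has -0.11 e on C7 at the reactant end of the path and -0.13 e on C7 at the transition state.

The bond orders describe the same structure. The new bonds appear as C2-C9 with a bond order of 0.30 and N4-C7 with a bond order of 0.25. Within the partners the calculation gives C2-N1 with a bond order of 1.31, C9-C7 with a bond order of 2.48 and N1-N4 with a bond order of 2.29. Expressed as progress, C2-C9 stands at 30% of its change in bond order, and N4-C7 stands at 22% of its change in bond order. On average the two forming bonds stand at 26% of their change in bond order. The saddle point also has a synchronicity of 0.86 at the transition state. The blind forecast that the transition state would be central does not hold: the transition state is early.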